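`N#C[C@H:9]1C[C@@H:1]2[N:3]1[CH2:2]2`

Four atoms, C9, C1, C2 and N3, make up the ring of reacting atoms at the saddle point of the reaction `N#C[C@H:9]1C[C@@H:1]2[N:3]1[CH2:2]2>>N#C[C@H:9]1C[C@H:1]1[N:3]=[CH2:2]`.

In this step a carbon-carbon bond forms, a carbon-carbon bond breaks, a carbon-nitrogen bond breaks and a carbon-nitrogen single bond becomes a double bond; the steps of its class, steps that start from one molecule, taken from two public data sets and computed anew, all share this pattern of bonds between the same elements. Of a structure only the changing bonds, and which of them have an atom in common, decide on membership; 10 non-hydrogen atoms is the largest member's size.

What is the reactant? It is a neutral bicycle with five ring atoms, four of them carbon and one nitrogen. A four-membered ring runs through C9, an unlabelled methylene carbon, C1 and N3. A three-membered ring runs through C1, C2 and N3. The two rings share the atoms C1 and N3.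

What sits at each reacting atom? C9 bears the cyano group and one hydrogen, and its ring neighbours are the unlabelled methylene and N3. C1 bears one hydrogen and has three ring neighbours: that same methylene, C2 and N3. C2 is a methylene carbon. N3 bears no hydrogen, and its three bonds all lie in the rings, to C1, C2 and C9.

Which bonds change? C1-C2 breaks. C9-N3 breaks. C9-C1 forms. C2-N3 rises to a double bond.

What is new in the product, an isomer of the reactant? Its one ring is a cyclopropane of C9, C1 and the unlabelled methylene. C9 bears the cyano group on that ring, and C1 bears N3, now an imine nitrogen. C2 is the terminal methylene of the imine.

In this class one molecule passes through the saddle point; its barriers here are measured from the minimum at the reactant end of the path, at B3LYP-D3(BJ)/def2-SVP, on that level's own geometries and harmonic frequencies, the gas ideal at 1 atm, 298.15 K. Three terms lead from the electronic barrier to the free energy of activation: zero-point energy, thermal enthalpy, and minus the temperature times the entropy, each as a change. This step has an electronic barrier of 70.3 kcal/mol; in free energy it stands at 66.8 kcal/mol: a correction of -3.5 kcal/mol. A lone molecule gives up neither its translation nor much of its rotation on the way up, so the entropy term stays small: -0.6 kcal/mol. Counted over 151 of the class's steps, the correction has a median of -3.0 kcal/mol; the middle four fifths reach from -4.1 kcal/mol to -1.5 kcal/mol; the step told here lies inside that range. An estimate for a further step of the class: its electronic barrier with 3.0 kcal/mol taken off, give or take 1.5 kcal/mol; at least four counted steps in five bear that out. Applied here the rule yields 67.3 kcal/mol, the calculation 66.8 kcal/mol; that leaves 0.5 kcal/mol, which is inside the margin.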